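Question: starting from `[H]/[N:7]=[C:3](\C)[CH2:4][C:2](C)(O)[OH:9]`, which bonds change in each of the two computed steps laid end to end, how far has each bond come at its saddle point, and how high does this road stand in energy?

Answer. In step 1 N7-H9 forms and O9-H9 and C2-C4 break. The reactant, written with labels as `[H]/[N:7]=[C:3](\C)[CH2:4][C:2](C)(O)[OH:9]`, is an acyclic molecule. C2 bears a methyl group and two hydroxyl groups, and one of these is O9 with H9 on it. The methylene carbon C4 joins C2 to the imine carbon C3. C3 bears a methyl group and is doubly bonded to N7, which carries one hydrogen. No formal charge is drawn on any atom. Counting round from H9 to O9, C2, C4, C3 and N7 gives six atoms, and at the saddle point the reacting atoms form a ring of six atoms.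

How far apart are the three changing pairs in that ring? The optimised saddle point has 1.07 Å for N7-H9 and 1.64 Å for O9-H9 and 1.81 Å for C2-C4 at the saddle point of step 1. A word on terms: by bond order is meant the Wiberg bond order in the IAO basis, by charge the IAO charge, at B3LYP-D3(BJ)/def2-SVP on the data set's geometries. In bond orders the calculation finds an N7-H9 bond order of 0.73 at the saddle point of step 1, an O9-H9 bond order of 0.16 and a C2-C4 bond order of 0.61. Three further bonds of the ring are drawn differently on the two sides: C2-O9 rises to a double bond, C4-C3 rises to a double bond, and C3-N7 drops to a single bond. What do these three show at the saddle point? There the ring has a C2-O9 bond order of 1.36, a C4-C3 bond order of 1.23 and a C3-N7 bond order of 1.49.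

What does this leave behind? The product side holds two molecules, `CC(=O)O` and `C=C(C)N`. In `C[C:2](O)=[O:9]`, acetic acid, C2 carries its methyl group and one hydroxyl group and is doubly bonded to O9. In `C[C:3]([NH2:7])=[CH2:4]`, an enamine, N7 is an amino nitrogen that carries the former H9 beside one further hydrogen atom, C3 bears the methyl group, and C3 is doubly bonded to the terminal methylene carbon C4. In these products C2 and C4 are no longer bonded, and that is what divides the carbon skeleton into two molecules.

Which of several like atoms carries a label into the next step is our convention, no finding; otherwise an atom keeps its label throughout.

In step 2 C2-C4 and O9-C3 form. The four reacting atoms are the two atoms of each double bond: C2 and O9 in the acid, C3 and C4 in the enamine. At the saddle point the reacting atoms form a ring of four atoms. Which of the two new bonds has come further there? The computed geometry has 1.70 Å for C2-C4 and 2.30 Å for O9-C3 at the saddle point of step 2. The bond orders of the two are a C2-C4 bond order of 0.72 and an O9-C3 bond order of 0.12. The two former double bonds show a C3-C4 bond order of 1.09 and a C2-O9 bond order of 1.23.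

The product is one molecule, `C[C@]1(O)C[C@@](C)(N)O1`, with labels `C[C@:3]1([NH2:7])[O:9][C@@:2](C)(O)[CH2:4]1`. It holds a four-membered ring made of one oxygen and three carbons, an oxetane. In the drawing O9 sits between C2 and C3, and C4 closes the ring opposite to it as a methylene group. C2 bears a methyl group and a hydroxyl group outside the ring; C3 bears a methyl group and the amino group of N7, with H9 on the nitrogen. Both C2 and C3 are drawn as stereocentres. Between the two drawings of this step C3-C4 drops to a single bond and C2-O9 drops to a single bond.

From the first structure to the last, by the labels: N7-H9 and O9-C3 are there at the end and were not at the start; O9-H9 was there at the start and is not at the end; C2-C4 breaks and forms again on the way.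

How high do the two saddle points stand, and where does the oxetane lie?

At B3LYP-D3/TZVP in the gas phase, all energies are electronic energies, without zero-point or thermal corrections; a barrier counts from the side before its step, each molecule optimised on its own. The energies are the RGD1 data set's own, at B3LYP-D3/TZVP; the set tied each saddle point to its reaction by a trained classifier and reports no path followed from any of them at a DFT level; bond orders and charges are ours, at B3LYP-D3(BJ)/def2-SVP on its geometries. We have joined these steps, which the data set holds as separate entries: one entry's product side is the next entry's reactant side, and its energies in the two entries agree within 0.05 kcal/mol. The numbers do not say that a molecule would take this road. Step by step, in kcal/mol from the starting molecule, a minus sign for below: barrier 22.1, saddle point 22.1, products 7.3; barrier 31.3, saddle point 38.6, product 10.7.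

How a height in that block is made can be seen on the second step: the products of step 1 lie 7.3 kcal/mol above the starting molecule; step 2's barrier is 31.3 kcal/mol; so its saddle point lies 38.6 kcal/mol above the starting molecule. On the top of the profile: the highest point of this chain is the saddle point of step 2, 38.6 kcal/mol above the starting molecule. The largest rise from a point of this chain to a later saddle point is 38.6 kcal/mol, from the starting molecule to the saddle point of step 2. As for the closing structure, this chain ends 10.7 kcal/mol above the starting molecule. For the pair of molecules that stands between the two steps, from the products of step 1 the way back is lower than the way on: 14.8 kcal/mol back over step 1's saddle point, 31.3 kcal/mol on over step 2's. On the two measures of height: the largest barrier is step 2's, 31.3 kcal/mol; the largest rise, 38.6 kcal/mol, runs from the starting molecule to step 2's saddle point; both end at that saddle point: judged by electronic energy, no step of this chain is called the slowest.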